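Start with what hangs on each atom that will react. In the ketene `O=[C:8]=[C:6](Cl)Cl`, C6 carries two chlorines and is doubly bonded to C8, and C8 carries the oxygen, also by a double bond. Neither of these two carbons bears a hydrogen. In cyclopropene `C1[CH:2]=[CH:3]1`, C2 and C3 share the double bond and each carries one hydrogen. Both are tied to the same methylene carbon, and that closes a three-membered ring. The methylene carbon carries two hydrogens and stands outside the list of bonds that change. The whole step as drawn: `O=[C:8]=[C:6](Cl)Cl.C1[CH:2]=[CH:3]1>>O=[C:8]1[C:6](Cl)(Cl)[C@@H:3]2C[C@H:2]12`. The step drawn here, read from left to right, is a [2+2] cycloaddition of a ketene with an alkene to a cyclobutanone.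

Two bonds form here. C6-C3 forms, joining the chlorine-bearing carbon of the ketene to one alkene carbon. C8-C2 forms, joining the carbonyl carbon to the other alkene carbon. C6-C8 drops to a single bond. C2-C3 drops to a single bond as well. The carbon-oxygen double bond on C8 and both carbon-chlorine bonds on C6 stand unchanged as drawn. What is new in the product `O=[C:8]1[C@H:2]2C[C@H:3]2[C:6]1(Cl)Cl` is a four-membered ring of C8, C6, C3 and C2, fused to the three-membered ring through C2-C3. C8 is now a ketone carbon bonded to C6 and C2. C6 keeps its two chlorines and is bonded to C8 and C3. C2 and C3 each keep their hydrogen and their link to the methylene carbon.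

Both barriers are electronic energies in the gas phase, counted from the separated molecules, on geometries from B3LYP-D3(BJ)/def2-SVP. This step's barrier reads 13.5 kcal/mol at B3LYP-D3(BJ)/def2-SVP and 19.0 kcal/mol at ωB97M-V/def2-TZVP, a move by +5.5 kcal/mol. The class's own record, 87 steps computed alike: a median move of +5.5 kcal/mol, eight of ten from +4.8 kcal/mol to +6.7 kcal/mol: this step lies inside that span. For a next step of this class computed alike: add the class's median to the barrier at B3LYP-D3(BJ)/def2-SVP and allow for 1.2 kcal/mol: in eight of ten or more of these steps the sum lay that near the barrier at ωB97M-V/def2-TZVP. On this step itself 13.5 kcal/mol with the median added gives 19.0 kcal/mol, 0.0 kcal/mol from the 19.0 kcal/mol at ωB97M-V/def2-TZVP: within that allowance; without the median added the miss is 5.5 kcal/mol; this step is itself among the 87 steps counted.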